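Which groups sit on the reacting atoms? You can read them straight off the drawing: `COC(=O)C[n:5]1[n:4][c:8](C)[o:9][c:7]1=O>>COC(=O)C[N-:5][N+:4]#[C:8]C.O=[C:7]=[O:9]`. The step drawn here, read from left to right, is a loss of carbon dioxide from a 1,3,4-oxadiazol-2(3H)-one to a nitrile imine.

Go round the ring of `COC(=O)C[n:5]1[n:4][c:8](C)[o:9][c:7]1=O` with me. It has five members: N5, N4, C8, O9 and C7. N5 carries the side chain, a methylene group joined to the ester group, and no atom of that chain bears a label. C8 carries a methyl group. C7 carries a carbonyl oxygen outside the ring. What do N4 and O9 carry? Nothing beyond their ring bonds: N4 links N5 and C8, and O9 links C8 and C7.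

Which bonds must break? Look at the three atoms that make up carbon dioxide: C7, its carbonyl oxygen and O9. Two bonds tie them to the rest of the ring. N5-C7 breaks, and C8-O9 breaks. Does any new connection form? No: every pair of atoms joined in the products is already joined in the ring.

What happens to the bonds that remain? C7-O9, a single bond in the ring, rises to a double bond. C8-N4, drawn as the double bond of the ring, rises to a triple bond. N4-N5 is drawn as a single bond on both sides of the arrow.

And what is new in the open chain `C[C:8]#[N+:4][N-:5]CC(=O)OC`? Beyond that triple bond, N4 now bears a formal positive charge and N5 a formal negative charge, with the methylene group still on N5 and the methyl group still on C8. Beside it stands `O=C=O`, with no ring left in either product.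

In this class one molecule passes through the saddle point; level, geometries and harmonic frequencies: B3LYP-D3(BJ)/def2-SVP, gas phase; both barriers count from the reactant at its lowest located minimum. Zero-point energy is what a molecule's vibrations keep at absolute zero; a barrier takes in its change from starting point to saddle point. The barrier goes from 53.3 kcal/mol in electronic energy to 49.9 kcal/mol with zero-point energy: by -3.4 kcal/mol. In the 83 reactions counted for this class the median correction is -3.3 kcal/mol, four in five from -3.6 kcal/mol to -3.0 kcal/mol. Taking 3.3 kcal/mol off the electronic barrier of each of these reactions gave the one with zero-point energy to within 0.3 kcal/mol in at least four cases in five: the margin to keep. Here: 50.0 kcal/mol with the median correction, 49.9 kcal/mol by the calculation: 0.1 kcal/mol apart, inside the margin.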